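How close can a reader get to this transition state from the structures alone, before any calculation has been done?

The forecaster thought of a well-matched pair the moment the two structures came up. Here they are, with the reacting atoms labelled: `COc1ccc([C:6]([CH:4]=[CH2:5])=[CH2:9])cc1.N#C[C:2]#[CH:1]>>COc1ccc([C:6]2=[CH:4][CH2:5][C:2](C#N)=[CH:1][CH2:9]2)cc1`

The step drawn here, read from left to right, is a Diels-Alder reaction with an alkyne as the dienophile.

Partner A is `[CH2:5]=[CH:4][C:6](=[CH2:9])c1ccc(OC)cc1`, which bears C4, C5, C6 and C9, and partner B is `[CH:1]#[C:2]C#N`, which bears C1 and C2.

Stay with the drawing for a moment, and read it slowly. The methoxyphenyl group stands on C6 and the cyano group stands on C2. Two bonds form, C5-C2 and C9-C1, and they close a ring of six atoms. In that ring C4-C6 rises to a double bond, while C5-C4 and C6-C9 drop to single bonds and C2-C1 drops from a triple to a double bond.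

Let us follow the forecaster's argument one question at a time, beginning with the barrier. The forecaster reasoned that the methoxyphenyl group would raise the occupied frontier orbital of partner A. It reasoned that the cyano group would lower the empty frontier orbital of partner B. The forecaster argued that this cyano activation should offset the lower reactivity of an alkyne, and it guessed a barrier from that match.

The next question concerns the two new bonds. The forecaster pictured C1 as the more electrophilic carbon of partner B. It thought that, as C9 bonded, C6 would carry the developing positive charge with help from the aryl group. It expected C9-C1 to be the shorter and more advanced bond at the transition state, and it expected C5-C2 to trail. It guessed a length for each of them.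

The last question concerns the position of the transition state. The forecaster reasoned that trading two pi bonds for two sigma bonds should make the step strongly exothermic. It concluded that the transition state should therefore come early.

Now open the calculation and take these questions in turn. Unless something else is named, barriers are counted from the separated molecules and given in electronic energy, in the gas phase, at ωB97M-V/def2-TZVP//B3LYP-D3(BJ)/def2-SVP. Before the height itself, look at what the climb costs the two partners. The 12.6 kcal/mol of electronic energy to distort partner A, the 10.8 kcal/mol of electronic energy to distort partner B and the electronic interaction energy of -13.3 kcal/mol between them add up to the barrier of 10.1 kcal/mol in electronic energy above the separated molecules at B3LYP-D3(BJ)/def2-SVP in the gas phase. Of these two costs, the electronic distortion energy of partner A at B3LYP-D3(BJ)/def2-SVP in the gas phase, 12.6 kcal/mol, is larger than that of partner B, 10.8 kcal/mol.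

Now the height of the barrier, across several methods.

Keeping the structures of the saddle point and of the minima on both sides as B3LYP-D3(BJ)/def2-SVP gave them, the barrier in electronic energy above the separated molecules in the gas phase is 10.1 kcal/mol at B3LYP-D3(BJ)/def2-SVP, 10.0 kcal/mol at PBE0-D3(BJ)/def2-TZVP, 17.0 kcal/mol at ωB97X-D/6-311+G(d,p), 15.3 kcal/mol at ωB97X-D/def2-SVP and 17.9 kcal/mol at ωB97M-V/def2-TZVP. The blind forecast of 15.0 kcal/mol for the barrier in electronic energy above the separated molecules at ωB97M-V/def2-TZVP//B3LYP-D3(BJ)/def2-SVP in the gas phase was 2.9 kcal/mol too low. The two ends of the path are separated by a reaction energy of -69.4 kcal/mol in electronic energy between the separate, relaxed molecules of the two sides at ωB97M-V/def2-TZVP//B3LYP-D3(BJ)/def2-SVP in the gas phase.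

Next comes the geometry of the saddle point, where the two partners are caught in mid-reaction. It has a single imaginary frequency of 405i cm-1, and the path has a single stage. Look at the bond to the cyano-bearing carbon. The optimised structure has C5-C2 measuring 2.65 Å at the transition state. The forecast of 2.35 Å for C5-C2 was 0.30 Å too short. Now take the bond to the terminal carbon of the alkyne. The same structure has C9-C1 measuring 2.07 Å. The forecast of 2.15 Å for C9-C1 was 0.08 Å too long, which counts as a hit. For scale, the finished ring has C5-C2 measuring 1.51 Å at the product end of the path and C9-C1 measuring 1.50 Å.

Lengths are one ruler for these bonds, and bond order is another. The bond orders are of Wiberg's kind, in the IAO basis and the charges are IAO charges, at B3LYP-D3(BJ)/def2-SVP. The saddle-point structure has a C5-C2 bond order of 0.16 at the transition state beside a C9-C1 bond order of 0.41. The bonds inside partner A show a C4-C6 bond order of 1.23, a C5-C4 bond order of 1.70 and a C6-C9 bond order of 1.44. The alkyne bond stands at a C2-C1 bond order of 2.37.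

Charge moves too. Partner A has given up 0.17 e of charge at the transition state, and partner B has taken up 0.17 e of charge at the transition state. Then there is the motion that carries the system over the saddle point. C5-C2 makes up 25% of the stretching of the two forming bonds in the imaginary mode, and C9-C1 makes up 75% of the stretching of the two forming bonds in the imaginary mode.

Finally, how far along the path does this structure stand? C5-C2 has made 15% of its change in bond order at the transition state, and C9-C1 has made 39% of its change in bond order. The calculation assigns a synchronicity of 0.56 at the transition state. On average the two forming bonds stand at 27% of their change in bond order at the transition state. The blind forecast that the transition state would be early holds: the transition state is early.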